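`O=[S:8]1(=O)[CH2:6][CH:3]=[CH:5][C:7](c2cccc(Cl)c2)=[CH:2][CH2:9]1`

C6-S8 and C9-S8 are the bonds that have to break in `O=[S:8]1(=O)[CH2:6][CH:3]=[CH:5][C:7](c2cccc(Cl)c2)=[CH:2][CH2:9]1>>O=[S:8]=O.Clc1cccc(/[C:7](=[CH:5]/[CH:3]=[CH2:6])[CH:2]=[CH2:9])c1`, and the drawing marks no bond between separate atoms to be made.

The step drawn here, read from left to right, is a cheletropic loss of sulfur dioxide from a 2,7-dihydrothiepine 1,1-dioxide to a hexa-1,3,5-triene whose middle double bond is cis along the chain.

The reactant, `O=[S:8]1(=O)[CH2:6][CH:3]=[CH:5][C:7](c2cccc(Cl)c2)=[CH:2][CH2:9]1`, is a seven-membered ring of one sulfur and six carbons. Its sulfur, S8, carries two oxygens and stands between the methylene carbons C6 and C9. From C6 the ring runs through C3, C5, C7 and C2 to C9, with double bonds drawn at C3-C5 and C7-C2. C3, C5 and C2 each carry one hydrogen. C7 carries none; it bears a phenyl ring with a chlorine meta to the point of attachment. C7 lies two bonds from C9 and three bonds from C6, so the two carbons bonded to sulfur have different surroundings in the drawing.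

Two molecules stand on the product side. One is sulfur dioxide, `O=[S:8]=O`, in which S8 is bonded to its two oxygens alone. The other is the open chain `[CH2:6]=[CH:3]/[CH:5]=[C:7](\[CH:2]=[CH2:9])c1cccc(Cl)c1`, whose six carbons run in the order C6, C3, C5, C7, C2, C9. C6-C3 rises to a double bond. C5-C7 rises to a double bond, and C2-C9 rises to a double bond. C3-C5 drops to a single bond, and C7-C2 drops to a single bond. C6 and C9 are the two methylene ends of this chain, and the chlorophenyl group on C7 is its one substituent.

A reaction energy is the difference between the separate, relaxed molecules of the two sides; both levels are run on one set of geometries, from B3LYP-D3(BJ)/def2-SVP; all energies are electronic energies in the gas phase. This step's reaction energy is 13.6 kcal/mol at B3LYP-D3(BJ)/def2-SVP and 17.0 kcal/mol at B3LYP-D3(BJ)/def2-TZVP, a shift of +3.4 kcal/mol. Among the 137 steps counted for this class, the shift has a median of +3.2 kcal/mol, eight of ten from +1.7 kcal/mol to +3.9 kcal/mol; this step, one of those counted, lies inside that span. For a further step of this class, its reaction energy at B3LYP-D3(BJ)/def2-SVP plus 3.2 kcal/mol stands for the one at B3LYP-D3(BJ)/def2-TZVP, with a margin of 1.5 kcal/mol, that span's farthest reach from its median; such a margin covers the move from one level to the other and says nothing of the error left at the second. Applied to this step, the rule turns 13.6 kcal/mol into 16.8 kcal/mol (plus 3.2 kcal/mol), against 17.0 kcal/mol at B3LYP-D3(BJ)/def2-TZVP, a gap of 0.2 kcal/mol, inside the margin.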